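`C[SiH:5](C)[C:2](c1ccc(Cl)cc1)=[O:9]`

The bond Si5-O9 has to be made and the bond Si5-C2 has to be broken in the reaction `C[SiH:5](C)[C:2](c1ccc(Cl)cc1)=[O:9]>>C[SiH:5](C)[O:9][C:2]c1ccc(Cl)cc1`. The step drawn here, read from left to right, is a 1,2-shift of silicon from carbon to oxygen in an acylsilane. The reactant is a neutral molecule in which C2 is the carbonyl carbon, joined to O9 by a double bond. Its other two bonds go to Si5 and to a carbon of a benzene ring, and that ring carries a chlorine atom para to the carbonyl group. Besides C2, Si5 bears two methyl groups and one hydrogen, which gives silicon four neighbours. O9 starts with C2 as its sole neighbour. In the product, O9 bridges Si5 and C2: the Si5-O9 bond is new, and C2-O9 drops to a single bond. Si5 now bears O9 along with its two methyl groups and its hydrogen. C2 bears O9 and the ring, and it is drawn as a neutral two-coordinate carbene carbon.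
The two barriers are taken from the reactant at its lowest located minimum; one level serves throughout, B3LYP-D3(BJ)/def2-SVP in the gas phase, for geometries and harmonic frequencies too; in this class one molecule passes through the saddle point. No vibration is ever at rest; what all of them keep at absolute zero is the zero-point energy, and its change enters the barrier. In electronic energy the barrier is 36.0 kcal/mol, with zero-point energy 35.0 kcal/mol: this step's correction comes to -1.0 kcal/mol. Four in five of 86 counted steps of the class show a correction from -1.1 kcal/mol to -0.4 kcal/mol, median -0.8 kcal/mol; this step's correction lies inside that range. An estimate for a further step of the class: its electronic barrier with 0.8 kcal/mol taken off, give or take 0.4 kcal/mol; at least four counted steps in five bear that out. Tried on this step: 36.0 kcal/mol with 0.8 kcal/mol taken off comes to 35.2 kcal/mol; the calculation gives 35.0 kcal/mol: 0.2 kcal/mol off, inside the margin. On the same geometries the more reliable ωB97M-V/def2-TZVP gives this step an electronic barrier of 29.0 kcal/mol.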